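Which groups sit on or next to the reacting atoms in `C[C:7]#[N+:8][O-:5].C/[CH:2]=[CH:9]\Cl>>C[C:7]1=[N:8][O:5][C@@H:2](C)[C@H:9]1Cl`?

The step drawn here, read from left to right, is a 1,3-dipolar cycloaddition of a nitrile oxide to an alkene.

In `C[C:7]#[N+:8][O-:5]` a methyl group sits on C7, and C7 is joined by a triple bond to N8. N8 carries a formal positive charge. O5, the terminal atom on N8, carries a formal negative charge.

What does the other molecule bring to the reacting atoms? In `C/[CH:2]=[CH:9]\Cl` a double bond joins C2 and C9. C2 bears a methyl group and one hydrogen, and C9 bears a chlorine atom and one hydrogen. As drawn, the methyl group and the chlorine atom stand on the same side of the double bond.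

Which atoms of the two molecules become joined? The carbon terminus of the nitrile oxide, C7, bonds to the chlorine-bearing carbon: C7-C9 forms. The oxygen terminus, O5, bonds to the methyl-bearing carbon: O5-C2 forms. Two new bonds therefore arise in the same step.

What becomes of the bonds already present? The triple bond C7-N8 becomes a double bond, and C9-C2 drops to a single bond. N8 and O5 are joined by a single bond on both sides of the drawing. No bond breaks as drawn, and the formal charges on N8 and O5 are gone from the product.

What shape do the reacting atoms take, and what is new at the end? At the saddle point C7, N8, O5, C2 and C9 form a ring of five atoms.

The product `C[C:7]1=[N:8][O:5][C@@H:2](C)[C@H:9]1Cl` holds a five-membered ring, closed by the two new bonds. In that ring C2 now bears O5 and C9 now bears C7, and both are drawn as stereocentres.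

Counted from the separated molecules; in this class two molecules meet at the saddle point; all at B3LYP-D3(BJ)/def2-SVP in the gas phase, the geometries and harmonic frequencies too.

Added here is the change in zero-point energy, the energy that a molecule's vibrations keep even at absolute zero.

This reaction's barrier: 10.6 kcal/mol in electronic energy, 11.4 kcal/mol with zero-point energy; the correction is +0.8 kcal/mol.

Four in five of 1,460 counted reactions of the class show a correction from +0.2 kcal/mol to +1.2 kcal/mol, median +0.8 kcal/mol.

What to try on a further reaction of the class: add 0.8 kcal/mol, allow a margin of 0.6 kcal/mol; at least four cases in five stayed inside that.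

For this reaction the sum is 11.4 kcal/mol, the computed barrier 11.4 kcal/mol: a gap of 0.0 kcal/mol, inside the margin.

How often such an estimate holds was counted on some computed cases of the class; for further cases it may hold less often.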